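`C[C:3]1=[C:1](c2ccc(C#N)cc2)[N:7](C)[C:5](=[O:4])[C:2]1=O`

Let us begin with what sits on the ring drawn on the board. It is a five-membered ring holding N7, C1, C3, C2 and C5. N7 carries a methyl group and C1 next to it carries the cyanophenyl group. C3 carries the second methyl group, and C3=C1 is the ring double bond. C2 and C5 are neighbouring carbonyl carbons, with O4 on C5, and C5 is bonded to both N7 and C2.

We write the step out in full: `C[C:3]1=[C:1](c2ccc(C#N)cc2)[N:7](C)[C:5](=[O:4])[C:2]1=O>>C[C:3](/[C:1](c1ccc(C#N)cc1)=[N:7]/C)=[C:2]=O.[C-:5]#[O+:4]`.

As drawn, from left to right, this step is a loss of carbon monoxide from a pyrrole-2,3-dione to an imidoylketene.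

Reading the drawing, we see that two bonds break, N7-C5 and C5-C2, and C5 leaves with O4 as carbon monoxide. N7-C1 rises to a double bond. C3-C1 drops to a single bond, C2-C3 rises to a double bond, and C5-O4 rises to a triple bond.

What did a forecaster make of this from the structures alone? The forecaster reasoned that two sigma bonds must be substantially broken before the new pi system is established. It expected the loss of the amide bond to add to that cost. It reasoned that the carbon monoxide triple bond would reach its full strength only past that point. It thought the cyanophenyl group would help a little by conjugating with the developing imine. For the two ends of the step, the forecaster reasoned that sigma bonds would be traded for the extra pi bonds of the ketene and carbon monoxide. It judged ketenes to be high in energy and the reactant to be reasonably stable. It expected the step to be endothermic in electronic energy.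

Now we want numbers on the board, and we fix our ground with them: what follows is electronic energy at ωB97M-V/def2-TZVP on geometries from B3LYP-D3(BJ)/def2-SVP in the gas phase wherever nothing else is named, with each barrier counted from the reactant at its lowest located minimum. The calculation gives a barrier in electronic energy above the reactant at its lowest located minimum at ωB97M-V/def2-TZVP//B3LYP-D3(BJ)/def2-SVP in the gas phase that comes to 47.2 kcal/mol. On the height of this climb, the blind forecast of 38.0 kcal/mol for the barrier in electronic energy above the reactant at its lowest located minimum at ωB97M-V/def2-TZVP//B3LYP-D3(BJ)/def2-SVP in the gas phase came out 9.2 kcal/mol too low.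

We walk through the kinds of energy, one at a time. Our opening stop is a barrier in electronic energy with zero-point energy above the reactant at its lowest located minimum at ωB97M-V/def2-TZVP//B3LYP-D3(BJ)/def2-SVP in the gas phase that comes to 43.7 kcal/mol. Beside it we note the shift: going from electronic energy to electronic energy with zero-point energy at B3LYP-D3(BJ)/def2-SVP in the gas phase lowers the barrier, counted from the reactant at its lowest located minimum, by 3.5 kcal/mol. Next on the board comes a barrier in enthalpy above the reactant at its lowest located minimum at ωB97M-V/def2-TZVP//B3LYP-D3(BJ)/def2-SVP in the gas phase that comes to 44.5 kcal/mol. Its companion is plain: going from electronic energy to enthalpy at B3LYP-D3(BJ)/def2-SVP in the gas phase lowers the barrier, counted from the reactant at its lowest located minimum, by 2.7 kcal/mol.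

The free energy of activation is the difference in Gibbs energy between the saddle point and the reactant, the quantity that enters a rate through transition state theory. We write down a barrier in free energy (harmonic, 1 atm) above the reactant at its lowest located minimum at ωB97M-V/def2-TZVP//B3LYP-D3(BJ)/def2-SVP in the gas phase that comes to 42.1 kcal/mol. For the same step, going from electronic energy to free energy (harmonic, 1 atm) at B3LYP-D3(BJ)/def2-SVP in the gas phase lowers the barrier, counted from the reactant at its lowest located minimum, by 5.1 kcal/mol. Turning to the low modes, we have a barrier in free energy (low modes after Grimme, 1 atm) above the reactant at its lowest located minimum at ωB97M-V/def2-TZVP//B3LYP-D3(BJ)/def2-SVP in the gas phase that comes to 42.7 kcal/mol. Here, going from electronic energy to free energy (low modes after Grimme, 1 atm) at B3LYP-D3(BJ)/def2-SVP in the gas phase lowers the barrier, counted from the reactant at its lowest located minimum, by 4.5 kcal/mol. The standard state comes next, with a barrier in free energy (harmonic, 1 M) above the reactant at its lowest located minimum at ωB97M-V/def2-TZVP//B3LYP-D3(BJ)/def2-SVP in the gas phase that comes to 42.1 kcal/mol. Its partner on the board is a barrier in free energy (low modes after Grimme, 1 M) above the reactant at its lowest located minimum at ωB97M-V/def2-TZVP//B3LYP-D3(BJ)/def2-SVP in the gas phase that comes to 42.7 kcal/mol.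

We leave the structures alone now and change only the method. Keeping the structures of the saddle point and of the minima on both sides as B3LYP-D3(BJ)/def2-SVP gave them, the barrier in electronic energy above the reactant at its lowest located minimum in the gas phase is 50.0 kcal/mol at B3LYP-D3(BJ)/def2-SVP, 47.2 kcal/mol at B3LYP-D3(BJ)/6-31G(d), 53.0 kcal/mol at PBE0-D3(BJ)/def2-TZVP and 47.2 kcal/mol at ωB97M-V/def2-TZVP. Set against the level of the geometries, in electronic energy in the gas phase, the change from B3LYP-D3(BJ)/def2-SVP to B3LYP-D3(BJ)/6-31G(d)//B3LYP-D3(BJ)/def2-SVP lowers the barrier, counted from the reactant at its lowest located minimum, by 2.8 kcal/mol. The other comparison runs the opposite way: in electronic energy in the gas phase, the change from B3LYP-D3(BJ)/def2-SVP to PBE0-D3(BJ)/def2-TZVP//B3LYP-D3(BJ)/def2-SVP raises the barrier, counted from the reactant at its lowest located minimum, by 3.0 kcal/mol.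

That leaves the question of where the step leads. We write a reaction energy in electronic energy between the minima at the two ends of the path at ωB97M-V/def2-TZVP//B3LYP-D3(BJ)/def2-SVP in the gas phase that comes to 31.5 kcal/mol. We also have a reaction energy in electronic energy between the minima at the two ends of the path at B3LYP-D3(BJ)/def2-SVP in the gas phase that comes to 40.8 kcal/mol. The calculation adds a reaction energy in electronic energy between the separate, relaxed molecules of the two sides at ωB97M-V/def2-TZVP//B3LYP-D3(BJ)/def2-SVP in the gas phase that comes to 31.4 kcal/mol. The blind forecast of 8.0 kcal/mol for the reaction energy in electronic energy between the separate, relaxed molecules of the two sides at ωB97M-V/def2-TZVP//B3LYP-D3(BJ)/def2-SVP in the gas phase came out 23.4 kcal/mol too low.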